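Two dienes that differ in the group on one carbon meet the same aldehyde, which carries a difluorophenyl ring on its methylene carbon. The bromo member is drawn as `Br[C:5]([CH:2]=[CH2:6])=[CH2:1].Fc1cc(F)cc(C[CH:8]=[O:9])c1>>Fc1cc(F)cc(C[C@@H:8]2[CH2:1][C:5](Br)=[CH:2][CH2:6][O:9]2)c1`, and the formyl member as `O=C[C:5]([CH:2]=[CH2:6])=[CH2:1].Fc1cc(F)cc(C[CH:8]=[O:9])c1>>O=C[C:5]1=[CH:2][CH2:6][O:9][C@@H:8](Cc2cc(F)cc(F)c2)[CH2:1]1`. In both, C1-C8 and C6-O9 form, so a ring of six atoms closes across the diene ends and the carbonyl group. C8-O9 drops to a single bond, C1-C5 and C2-C6 drop to single bonds, and C5-C2 rises to a double bond. The group that varies sits on C5. C5 takes part in neither new bond, but it stands next to C1, one end of C1-C8, and next to C2.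

The forecaster reasoned that the carbonyl group would act as a poor dienophile that draws electron density from the diene toward C8. It reasoned that the group on C5 would control how nucleophilic C1 would be in the critical bond-forming event. The bromo group was thought to leave the diene close to an unsubstituted one in that ability. The forecaster thought the formyl group would pull density out of the diene and deplete C1 in particular. To the forecaster that should raise the barrier of the formyl member. The forecaster concluded that the bromo member would have the lower barrier, and it also guessed the size of the gap.

Energies are given in electronic energy at ωB97M-V/def2-TZVP//B3LYP-D3(BJ)/def2-SVP in the gas phase and a barrier is counted from the separated molecules, unless something else is named. The blind forecast that the bromo member would have the lower barrier does not hold: the barrier in electronic energy above the separated molecules at ωB97M-V/def2-TZVP//B3LYP-D3(BJ)/def2-SVP in the gas phase for the bromo member, 23.3 kcal/mol, is higher than that for the formyl member, 21.6 kcal/mol. Next, the size of the gap: the blind forecast of 3.0 kcal/mol for the gap by which the bromo member would lie below the other, both barriers taken in electronic energy above the separated molecules at ωB97M-V/def2-TZVP//B3LYP-D3(BJ)/def2-SVP in the gas phase, came out 4.7 kcal/mol too large. In the computed energies, the barrier in electronic energy above the separated molecules at ωB97M-V/def2-TZVP//B3LYP-D3(BJ)/def2-SVP in the gas phase of the formyl member lies 1.7 kcal/mol below that of the bromo member.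

The next bond to ask about is C1-C8, the one that closes at the carbon beside C5. The bond orders are of Wiberg's kind, in the IAO basis, at B3LYP-D3(BJ)/def2-SVP. The saddle point of the bromo member shows lengths of 2.03 Å for C1-C8 and 2.05 Å for C6-O9 at the transition state of the bromo member, and that of the formyl member shows lengths of 2.01 Å for C1-C8 and 2.09 Å for C6-O9 at the transition state of the formyl member. The two members are about the same in the C1-C8 distance, the share of its change in bond order that C1-C8 has made and the share of its change in bond order that C6-O9 has made, all at the transition state. For C6-O9, at the terminal carbon C6, C6-O9 at the transition state of the formyl member, 2.09 Å, is longer than that bond at the transition state of the bromo member, 2.05 Å. Within the formyl member, at the transition state of the formyl member, C1-C8 is further along than C6-O9. As to the position of the saddle point on the path, the transition state is central in both members.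

Where the step ends, the calculation has that the reaction energy in electronic energy between the separate, relaxed molecules of the two sides at ωB97M-V/def2-TZVP//B3LYP-D3(BJ)/def2-SVP in the gas phase for the formyl member, -33.7 kcal/mol, is lower than that for the bromo member, -30.7 kcal/mol. One pair of barriers remains: the barrier in electronic energy above the separated molecules at B3LYP-D3(BJ)/def2-SVP in the gas phase for the formyl member, 14.8 kcal/mol, is lower than that for the bromo member, 17.5 kcal/mol.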